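Start with the ring of the 4-(methoxycarbonyl)phenyl member, `COC(=O)c1ccc([C:1]2=[C:7](C#N)[C:6](=[O:4])[C:3](=[O:8])[O:10]2)cc1`. Five atoms make it up: C1, C7, C6, C3 and the ring oxygen O10. C1 bears the aryl group and stands double-bonded to C7. C7 bears the cyano group. C6 carries the ketone oxygen O4, and C3 carries the carbonyl oxygen O8 and sits between C6 and O10. The aryl group and the cyano group thus occupy the two ends of the double bond, and C3 bears nothing but O8.

What does this ring do? The whole step is drawn in `COC(=O)c1ccc([C:1]2=[C:7](C#N)[C:6](=[O:4])[C:3](=[O:8])[O:10]2)cc1>>COC(=O)c1ccc([C:1]([C:7](C#N)=[C:6]=[O:4])=[O:10])cc1.[C-:3]#[O+:8]`. O10-C3 and C3-C6 break, C3-O8 rises to a triple bond, and C3 leaves with O8 as carbon monoxide. In the remaining chain, O10-C1 rises to a double bond, C7-C1 drops to a single bond and C6-C7 rises to a double bond. O10 ends as the ketone oxygen on C1, while C6 and O4 end as a ketene unit on C7, beside the cyano group. The aryl group stays on C1.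

Where do the members differ? In one place: the para position of the phenyl ring on C1, across that ring from the bond to C1. The five-membered ring and its cyano group are drawn alike in all four. Beside the ester stand `N#CC1=C(c2ccc([N+](=O)[O-])cc2)OC(=O)C1=O` with its nitro group, `COc1ccc(C2=C(C#N)C(=O)C(=O)O2)cc1` with its methoxy group and `N#CC1=C(c2ccc(Br)cc2)OC(=O)C1=O` with its bromine. As drawn, the 4-nitrophenyl and 4-(methoxycarbonyl)phenyl members form one pair: the atom on the para carbon is double-bonded to oxygen. In the 4-methoxyphenyl and 4-bromophenyl members that atom, an oxygen or a bromine, has single bonds only.

What should that para group do to the barrier? The forecaster pictured electron density building up along the chain from O10 to O4 at the transition state. It reasoned that a group pulling electrons out of the phenyl ring would ease this build-up at C1 and O10. The forecaster thought that such a group would also weaken the push and pull across the closed ring, and that the barrier would come down from both sides. A donor should steady the reactant and resist the negative character at C1 and O10. The forecaster judged that nitro would be the strongest acceptor, that the ester group would be a weaker one, that bromine would withdraw mildly and that methoxy would be a clear donor. It concluded that the barrier would rise steadily from the 4-nitrophenyl member through the 4-(methoxycarbonyl)phenyl member and the 4-bromophenyl member to the 4-methoxyphenyl member.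

How high are the barriers in the calculation? Energies are given in electronic energy at ωB97M-V/def2-TZVP//B3LYP-D3(BJ)/def2-SVP in the gas phase, unless something else is named, and a barrier is counted from the reactant at its lowest located minimum. For the four climbs, the blind forecast that the barriers would rise in the order the 4-nitrophenyl member, the 4-(methoxycarbonyl)phenyl member, the 4-bromophenyl member and the 4-methoxyphenyl member holds as far as the calculation tells them apart: in rising order of the barrier in electronic energy above the reactant at its lowest located minimum at ωB97M-V/def2-TZVP//B3LYP-D3(BJ)/def2-SVP in the gas phase: the 4-nitrophenyl member, 27.8 kcal/mol; the 4-(methoxycarbonyl)phenyl member, 28.9 kcal/mol, and the 4-bromophenyl member, 29.1 kcal/mol, about the same; the 4-methoxyphenyl member, 30.5 kcal/mol. Those values leave a range of 2.7 kcal/mol between the lowest and the highest value of the barrier in electronic energy above the reactant at its lowest located minimum at ωB97M-V/def2-TZVP//B3LYP-D3(BJ)/def2-SVP in the gas phase in the series. Next to it stands a range of 3.1 kcal/mol between the lowest and the highest value of the barrier in electronic energy above the reactant at its lowest located minimum at B3LYP-D3(BJ)/def2-SVP in the gas phase in the series.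

What else moves from member to member? The energy of the whole step is the first quantity to ask about. In rising order of the reaction energy in electronic energy between the separate, relaxed molecules of the two sides at ωB97M-V/def2-TZVP//B3LYP-D3(BJ)/def2-SVP in the gas phase: the 4-nitrophenyl member, 15.7 kcal/mol; the 4-(methoxycarbonyl)phenyl member, 16.9 kcal/mol, and the 4-bromophenyl member, 17.0 kcal/mol, about the same; the 4-methoxyphenyl member, 18.6 kcal/mol. Does the reaction energy go along with the barrier here?

Among the four members, in every pair that differs in both, the lower barrier in electronic energy above the reactant at its lowest located minimum at ωB97M-V/def2-TZVP//B3LYP-D3(BJ)/def2-SVP in the gas phase goes with the lower reaction energy between the separate, relaxed molecules of the two sides.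

Next comes the geometry at the saddle point, where the two breaking bonds meet at C3. The saddle points have O10-C3 at 2.19 Å and C3-C6 at 2.17 Å at the transition state of the 4-nitrophenyl member and O10-C3 at 2.19 Å and C3-C6 at 2.18 Å at the transition state of the 4-(methoxycarbonyl)phenyl member. The remaining pair shows O10-C3 at 2.19 Å and C3-C6 at 2.19 Å at the transition state of the 4-bromophenyl member and O10-C3 at 2.19 Å and C3-C6 at 2.21 Å at the transition state of the 4-methoxyphenyl member.

Bond orders are the next measure, and the bond orders are of Wiberg's kind, in the IAO basis, at B3LYP-D3(BJ)/def2-SVP. How far has each breaking bond come in the 4-nitrophenyl member? O10-C3 stands at 83% of its change in bond order at the transition state of the 4-nitrophenyl member, and C3-C6 stands at 67% of its change in bond order. At the transition state of the 4-nitrophenyl member, O10-C3 is further along than C3-C6. In the other three members the bond to look at is C3-C6. C3-C6 stands at 68% of its change in bond order at the transition state of the 4-(methoxycarbonyl)phenyl member, C3-C6 stands at 68% of its change in bond order at the transition state of the 4-bromophenyl member, and C3-C6 stands at 70% of its change in bond order at the transition state of the 4-methoxyphenyl member.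

Where, then, does the saddle point lie on the path? The transition state is late in all four members.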